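Notes to self on one step: `C(Sc1n(C)c2c(n1)n[c:5]([Cl:8])nc2SCC#C)C#C.C[S-:4]>>S(c1c2c(nc(SCC#C)n2C)n[c:5](n1)[S:4]C)CC#C.[Cl-:8]`.

On seeing the structures, the forecaster reasoned that C5 would be the most electron-poor position of the ring, flanked by two ring nitrogens that could carry the incoming charge. The forecaster thought the fused five-membered ring and the two thioether groups would make the substrate less activated than a simple chloropyrimidine. It reasoned that the large, polarisable substrate would absorb charge well in the gas phase. With a good leaving group and a soft nucleophile, the forecaster expected one transition state with C5 near tetrahedral. It reasoned that sulfur addition and chloride loss would be roughly synchronous. The forecaster argued that the barrier would come from the ring giving up its aromatic character, and that the thiolate's charge would be better stabilised than that of a hard oxygen anion. The forecaster judged that the attraction between the ion and the molecule would be banked before the barrier is counted, and that the free energy term would add little. At the saddle point, C5 should be pyramidalising, and C5-Cl8 should be stretched and weakened but unbroken. C5-S4 should be well beyond its final length, and the forecaster pictured the whole arrangement as roughly central.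

As drawn, the step is an attack by an anionic nucleophile at an aromatic carbon that carries a halogen.

Reading the drawing: C5-S4 forms and C5-Cl8 breaks, and these are the only two bonds that change.

Both energies and geometries were computed with a neural network potential named OrbMol v2.

The scale is gas-phase free energy (298 K and 1 atm, Grimme's treatment of low modes), from the partners' complex.

How high is the step? The calculation arrives at a barrier that comes to 15.8 kcal/mol. The blind forecast of 13.0 kcal/mol for the barrier lies 2.8 kcal/mol under the calculated value. A single arrangement and conformer of the partners was followed, and a lower one may exist.

Next comes a -30.2 kcal/mol reaction energy between the two end minima, with the products still together as one complex.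

Now the geometry. GFN2-xTB provided both the charges and the Wiberg bond orders.

Sulfur's side: the product carries C5-S4 at 1.77 Å at the path's end. The saddle point shows C5-S4 at 2.55 Å in the transition structure. The forecast of 2.20 Å for C5-S4 is 0.35 Å shorter than the calculated value. The saddle point also has C5-S4 with a bond order of 0.31.

For the leaving chlorine, the saddle point has C5-Cl8 with a bond order of 0.93. The reactant has C5-Cl8 measuring 1.75 Å at the reactant end, and the optimised saddle point shows C5-Cl8 of length 1.76 Å in the transition state. The guess of 2.00 Å for C5-Cl8 is 0.24 Å longer than the calculated value. Sulfur addition runs ahead of chloride loss at the saddle point, so the step is less synchronous than forecast. The saddle point also lies earlier than the roughly central arrangement that the forecaster pictured. The potential approximates ωB97M-V/def2-TZVPD. To agree with DFT on like steps, the energy of the saddle point was lowered by three tenths of a kcal/mol.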